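`Fc1c(F)c(F)c([C:4]#[N+:3][S-:9])c(F)c1F.CO[C:7]#[C:5]C>>CO[c:7]1[c:4](-c2c(F)c(F)c(F)c(F)c2F)[n:3][s:9][c:5]1C`

`Fc1c(F)c(F)c([C:4]#[N+:3][S-:9])c(F)c1F.C[C:5]#[C:7]Br>>C[c:5]1[s:9][n:3][c:4](-c2c(F)c(F)c(F)c(F)c2F)[c:7]1Br`

Read from left to right, both reactions drawn here are of one class: each is a 1,3-dipolar cycloaddition of a nitrile sulfide to an alkyne.

What stays the same in both reactions is the nitrile sulfide: a pentafluorophenyl ring on C4, a triple bond from C4 to N3, a positive charge on N3 and a negative charge on S9. The other partner in each case is an alkyne, with a triple bond between C5 and C7 and a methyl group on C5. Two bonds form in each reaction: C4-C7 joins the carbon end of the nitrile sulfide to one alkyne carbon, and S9-C5 joins its sulfur end to the other alkyne carbon. No bond breaks, and C4-N3 and C7-C5 both remain as bonds of the new ring.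

The one group that changes sits on C7. In the methoxy member, C7 carries an oxygen that bears a methyl group; in the bromo member, C7 carries a bromine atom. In both members, then, the group is attached directly to an atom that gains a bond, and it stays on that atom in the product.

Each product is an isothiazole, a five-membered ring of three carbons with a sulfur and a nitrogen next to each other. Going round the ring, the atoms run S9, N3, C4, C7, C5. The pentafluorophenyl ring stands on C4, the methyl group on C5, and the methoxy group or the bromine on C7.

Either member's barrier starts from the separated molecules; one set of geometries, from B3LYP-D3(BJ)/def2-SVP, serves both kinds of energy, and the harmonic frequencies come from there too; a gap is called only where it is larger than 1.0 kcal/mol; every barrier below is computed at B3LYP-D3(BJ)/def2-SVP in the gas phase; for the free energies every molecule counts as an ideal gas at 1 atm and 298.15 K; the free energy, unlike the electronic energy, counts that two separate molecules give up free motion to reach one saddle point. In electronic energy, the methoxy member has a barrier of 7.5 kcal/mol and the bromo member one of 7.6 kcal/mol; with 0.1 kcal/mol between the two, the barriers are too close to call. In free energy the barrier is 20.8 kcal/mol for the methoxy member and 18.5 kcal/mol for the bromo member; the gap is 2.3 kcal/mol, and the lower barrier is the bromo member's. The methoxy member's barrier moves by +13.3 kcal/mol from electronic energy to free energy, the bromo member's by +10.9 kcal/mol: the gap (the bromo member's barrier less the methoxy member's) goes from +0.1 kcal/mol to -2.3 kcal/mol and so moves by 2.4 kcal/mol. Across 312 counted pairs of 247 reactions in this class, a gap moves by 0.4 kcal/mol in the median where a barrier moves by 11.5 kcal/mol (sizes alone), and by 1.0 kcal/mol or less in eight pairs of ten; where the gap is called in electronic energy, in 99 pairs, the order holds in free energy in 73, turns in none and is too close to call in 26; this pair is one of those counted. Should a further pair of this class come up, what the gap is in electronic energy serves as the estimate in free energy, and eight of ten stay within 1.0 kcal/mol of that; the barriers themselves move at least twice as far: 11.5 kcal/mol in the median against 0.4 kcal/mol; these numbers are on the change of the kind of energy alone, not on how true the harmonic treatment is. The gap of this pair moves by 2.4 kcal/mol, which lies beyond the 1.0 kcal/mol that covers eight cases of ten; and an order that cannot be called in electronic energy is called in free energy: the lower barrier is the bromo member's.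

How often such an estimate holds was counted on some computed cases of the class; for further cases it may hold less often.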